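Start with what the drawing shows: `O=[N+]([O-])/[CH:4]=[CH:3]/[CH:8]=[CH2:9].C/[CH:7]=[CH:6]/C=O>>C[C@H:7]1[C@@H:4]([N+](=O)[O-])[CH:3]=[CH:8][CH2:9][C@@H:6]1C=O`. In one molecule a nitro group sits on C4. C4 is doubly bonded to C3, C3 is joined to C8, and C8 is doubly bonded to the methylene end C9. In the other molecule C6 and C7 share a double bond, with a formyl group on C6 and a methyl group on C7. Partner A is `[CH2:9]=[CH:8]/[CH:3]=[CH:4]/[N+](=O)[O-]`, which bears C3, C4, C8 and C9, and partner B is `C/[CH:7]=[CH:6]/C=O`, which bears C6 and C7. As drawn, from left to right, this step is a Diels-Alder reaction.

What has to happen? Two new bonds form, C9-C6 and C4-C7, and a six-membered ring closes. C3-C4 drops to a single bond, C6-C7 drops to a single bond, C9-C8 drops to a single bond and C8-C3 rises to a double bond.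

What would you guess from these structures alone? The forecaster reasoned that the nitro group would drain electron density from partner A and the formyl group from partner B. It expected a poor electronic pairing, with neither partner offering a high-lying occupied orbital. The forecaster expected a barrier above that of a plain unsubstituted pair. The forecaster reasoned that C4-C7 would link two substituted carbons and would stay the less developed bond. C9-C6 was expected to take up partial bonding more readily, and it was expected to be the bond further along at the transition state. The forecaster pictured C9-C6 as the shorter of the two there.

Now go to the transition state, where the reacting atoms form a ring of six atoms in the exo arrangement. How long are the forming bonds? The optimised structure has C9-C6 at 2.35 Å and C4-C7 at 2.15 Å at the transition state. The forecast of 2.18 Å for C9-C6 is 0.17 Å shorter than the calculated value. The forecast of 2.32 Å for C4-C7 is 0.17 Å longer than the calculated value.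

How far has each bond come? Here the bond orders are of Wiberg's kind, in the IAO basis and the charges are IAO charges, at B3LYP-D3(BJ)/def2-SVP. The bond order of C9-C6 at the transition state, 0.32, is smaller than that of C4-C7, 0.39. C9-C6 has made 32% of its change in bond order at the transition state, and C4-C7 has made 40% of its change in bond order. On average the two forming bonds stand at 36% of their change in bond order. Along the chain of partner A you find C8-C3 with a bond order of 1.40, C9-C8 with a bond order of 1.51 and C3-C4 with a bond order of 1.40. The blind forecast that C9-C6 would be further along than C4-C7 at the transition state has the numbers leaning against it: they put C4-C7 ahead, though not by enough on every measure for a firm call.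

Where does this point lie between reactants and product? The transition state is early. And how many stages are there? Along the path the bonds change in one stage.

How high is the barrier, then? Note the convention: unless something else is named, barriers are counted from the separated molecules and given in electronic energy, in the gas phase, at ωB97M-V/def2-TZVP//B3LYP-D3(BJ)/def2-SVP. The calculation arrives at a barrier that comes to 18.5 kcal/mol above the separated molecules, in electronic energy at ωB97M-V/def2-TZVP//B3LYP-D3(BJ)/def2-SVP in the gas phase. The blind forecast of 27.0 kcal/mol for the barrier in electronic energy above the separated molecules at ωB97M-V/def2-TZVP//B3LYP-D3(BJ)/def2-SVP in the gas phase lies 8.5 kcal/mol over the calculated value.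

What does it cost to bend each partner into shape, and what comes back? The 20.1 kcal/mol of electronic energy to distort partner A, the 12.0 kcal/mol of electronic energy to distort partner B and the electronic interaction energy of -20.9 kcal/mol between them add up to the barrier of 11.2 kcal/mol in electronic energy above the separated molecules at B3LYP-D3(BJ)/def2-SVP in the gas phase.

And where does the step end? It ends at a reaction energy that comes to -43.2 kcal/mol between the separate, relaxed molecules of the two sides, in electronic energy at ωB97M-V/def2-TZVP//B3LYP-D3(BJ)/def2-SVP in the gas phase.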